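Look at the reaction as drawn: `CC[C:10](=[C:7]=[O:1])[C:3](C)=[O:5].CO[C:2]#[CH:6]>>CC[c:10]1[c:7](=[O:1])[cH:6][c:2](OC)[o:5][c:3]1C`. On the left, C7 is the central carbon of a ketene, doubly bonded to O1 and to C10. C10 carries an ethyl group and is joined to C3. C3 bears a methyl group and is doubly bonded to O5, an acetyl group right beside the ketene. In the other molecule, C2 carries a methoxy group, and C6, the terminal carbon of the triple bond, carries a hydrogen.

As drawn, from left to right, this step is a [4+2] cycloaddition of an alpha-oxoketene with an alkyne to a 4H-pyran-4-one.

Which bonds must change? Two bonds form, O5-C2 and C7-C6. In the drawn product, O5-C3 and C10-C7 drop to single bonds, C2-C6 drops from a triple to a double bond and C3-C10 gains double-bond character. The product holds a six-membered ring.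

What should you expect before any calculation? The forecaster reasoned that C7 would be strongly electrophilic and that the acetyl group would add to this. It thought the methoxy group would push electron density onto C6. The forecaster reasoned that these two ends would be matched in polarity. It concluded that such a match should ease the climb. And the energy of the whole step? The forecaster expected a strongly downhill reaction because a high-energy ketene and an alkyne pi bond would be consumed. It pictured a conjugated ring at the end of the path.

Now you need a convention: unless something else is named, an energy here is an electronic energy at ωB97M-V/def2-TZVP on geometries from B3LYP-D3(BJ)/def2-SVP in the gas phase, and a barrier is counted from the separated molecules. So how high is the climb? The calculation gives a barrier in electronic energy above the separated molecules at ωB97M-V/def2-TZVP//B3LYP-D3(BJ)/def2-SVP in the gas phase that comes to 13.3 kcal/mol. The blind forecast of 12.0 kcal/mol for the barrier in electronic energy above the separated molecules at ωB97M-V/def2-TZVP//B3LYP-D3(BJ)/def2-SVP in the gas phase was 1.3 kcal/mol too low, which counts as a hit.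

Is that one number the whole story? Keep the same geometries and change the method. The barrier in electronic energy above the separated molecules in the gas phase, always with the saddle point and the minima on both sides as optimised at B3LYP-D3(BJ)/def2-SVP, comes to 7.2 kcal/mol at B3LYP-D3(BJ)/def2-SVP, 14.1 kcal/mol at M06-2X/def2-TZVP, 6.9 kcal/mol at PBE0-D3(BJ)/def2-SVP, 9.9 kcal/mol at PBE0-D3(BJ)/def2-TZVP and 13.3 kcal/mol at ωB97M-V/def2-TZVP. Now set each one against the geometry's own level. To begin with, set against B3LYP-D3(BJ)/def2-SVP, PBE0-D3(BJ)/def2-SVP//B3LYP-D3(BJ)/def2-SVP moves the barrier, counted from the separated molecules, by 0.3 kcal/mol, which counts as about the same, both in electronic energy in the gas phase. Next, set against B3LYP-D3(BJ)/def2-SVP, PBE0-D3(BJ)/def2-TZVP//B3LYP-D3(BJ)/def2-SVP raises the barrier, counted from the separated molecules, by 2.7 kcal/mol, both in electronic energy in the gas phase. And then, set against B3LYP-D3(BJ)/def2-SVP, M06-2X/def2-TZVP//B3LYP-D3(BJ)/def2-SVP raises the barrier, counted from the separated molecules, by 6.9 kcal/mol, both in electronic energy in the gas phase.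

Does a surrounding medium move it? Try a continuum around the molecules. Going from the gas phase to a conductor-like polarizable continuum model of acetonitrile at B3LYP-D3(BJ)/def2-SVP, in electronic energy, raises the barrier, counted from the separated molecules, by 2.6 kcal/mol, and going from the gas phase to the SMD (solvation model based on density) continuum model of acetonitrile at B3LYP-D3(BJ)/def2-SVP, in electronic energy, raises the barrier, counted from the separated molecules, by 2.5 kcal/mol. With the other solvent, going from the gas phase to a conductor-like polarizable continuum model of toluene at B3LYP-D3(BJ)/def2-SVP, in electronic energy, raises the barrier, counted from the separated molecules, by 1.5 kcal/mol, and going from the gas phase to the SMD (solvation model based on density) continuum model of toluene at B3LYP-D3(BJ)/def2-SVP, in electronic energy, raises the barrier, counted from the separated molecules, by 1.5 kcal/mol.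

Where does the step lead, then? The path shows a -69.9 kcal/mol reaction energy in electronic energy between the minima at the two ends of the path at B3LYP-D3(BJ)/def2-SVP in the gas phase. It also shows a -66.6 kcal/mol reaction energy in electronic energy between the minima at the two ends of the path at ωB97M-V/def2-TZVP//B3LYP-D3(BJ)/def2-SVP in the gas phase. The step carries a -72.9 kcal/mol reaction energy in electronic energy between the separate, relaxed molecules of the two sides at ωB97M-V/def2-TZVP//B3LYP-D3(BJ)/def2-SVP in the gas phase. The blind forecast of -50.0 kcal/mol for the reaction energy in electronic energy between the separate, relaxed molecules of the two sides at ωB97M-V/def2-TZVP//B3LYP-D3(BJ)/def2-SVP in the gas phase was 22.9 kcal/mol too high.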